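You asked how high the barrier of this step is, given that several different numbers can all be quoted for it.

Here is the step, with labels on the reacting atoms: `COC(=O)[c:6]1c(=O)o[cH:9][cH:8][cH:2]1.CO/[CH:4]=[CH:3]/C>>COC(=O)[C@:6]12C(=O)O[C@H:9]([CH:8]=[CH:2]1)[C@@H:4](OC)[C@@H:3]2C`. C6 carries the ester group and stands next to the lactone carbonyl carbon. C9 is bonded to the ring oxygen. On the other partner, C4 carries the methoxy group and C3 the methyl group. The step drawn here, read from left to right, is a Diels-Alder reaction of a 2-pyrone with an alkene. The new bonds are C6-C3 and C9-C4, while C3-C4, C2-C6 and C8-C9 drop to single bonds and C2-C8 rises to a double bond.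

From these structures the forecaster reasoned that the two carbonyl groups would drain density from the pyrone, and that the methoxy group would feed density into the alkene. The forecaster expected this match to make the barrier easier than that of a parent diene with a plain alkene. It expected the lost ring delocalization and the substituted centre at C6 to push back. Turning two pi bonds into two sigma bonds should release energy, but the lost delocalization and the new bridged lactone should take some back. The forecaster concluded that the step would be moderately exothermic.

Now for the convention: unless something else is named, an energy here is an electronic energy at ωB97M-V/def2-TZVP on geometries from B3LYP-D3(BJ)/def2-SVP in the gas phase, and a barrier is counted from the separated molecules. The calculation gives a barrier of 21.4 kcal/mol in electronic energy above the separated molecules at ωB97M-V/def2-TZVP//B3LYP-D3(BJ)/def2-SVP in the gas phase. The blind forecast of 21.0 kcal/mol for the barrier in electronic energy above the separated molecules at ωB97M-V/def2-TZVP//B3LYP-D3(BJ)/def2-SVP in the gas phase lies 0.4 kcal/mol under the calculated value and counts as a hit.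

Let us go through the kinds of energy, one at a time. Zero-point energy brings a barrier of 22.8 kcal/mol in electronic energy with zero-point energy above the separated molecules at ωB97M-V/def2-TZVP//B3LYP-D3(BJ)/def2-SVP in the gas phase. Enthalpy then shows a barrier of 22.0 kcal/mol in enthalpy above the separated molecules at ωB97M-V/def2-TZVP//B3LYP-D3(BJ)/def2-SVP in the gas phase. Free energy comes next, with a barrier of 37.2 kcal/mol in free energy (harmonic, 1 atm) above the separated molecules at ωB97M-V/def2-TZVP//B3LYP-D3(BJ)/def2-SVP in the gas phase.

The treatment of low modes after Grimme places each vibration's entropy between that of a harmonic oscillator and that of a free rotor, closer to the rotor the softer the vibration, and it leaves zero-point energy and enthalpy harmonic. That treatment yields a barrier of 37.3 kcal/mol in free energy (low modes after Grimme, 1 atm) above the separated molecules at ωB97M-V/def2-TZVP//B3LYP-D3(BJ)/def2-SVP in the gas phase. Changing the standard state brings a barrier of 35.3 kcal/mol in free energy (harmonic, 1 M) above the separated molecules at ωB97M-V/def2-TZVP//B3LYP-D3(BJ)/def2-SVP in the gas phase, alongside a barrier of 35.4 kcal/mol in free energy (low modes after Grimme, 1 M) above the separated molecules at ωB97M-V/def2-TZVP//B3LYP-D3(BJ)/def2-SVP in the gas phase.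

Next, keep the geometries and vary the level of theory. With the saddle point and the minima on both sides kept as optimised at B3LYP-D3(BJ)/def2-SVP, the barrier in electronic energy above the separated molecules in the gas phase comes to 17.4 kcal/mol at B3LYP-D3(BJ)/def2-SVP, 21.5 kcal/mol at M06-2X/def2-TZVP, 19.9 kcal/mol at ωB97X-D/def2-SVP and 21.4 kcal/mol at ωB97M-V/def2-TZVP. Measured against the level of the geometries, going from B3LYP-D3(BJ)/def2-SVP to M06-2X/def2-TZVP//B3LYP-D3(BJ)/def2-SVP, in electronic energy in the gas phase, raises the barrier, counted from the separated molecules, by 4.1 kcal/mol. Likewise, going from B3LYP-D3(BJ)/def2-SVP to ωB97X-D/def2-SVP//B3LYP-D3(BJ)/def2-SVP, in electronic energy in the gas phase, raises the barrier, counted from the separated molecules, by 2.5 kcal/mol.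

The surrounding medium comes last: going from the gas phase to a conductor-like polarizable continuum model of toluene at B3LYP-D3(BJ)/def2-SVP, in electronic energy, moves the barrier, counted from the separated molecules, by 0.6 kcal/mol, which counts as about the same. A second continuum treatment comes next, where going from the gas phase to the SMD (solvation model based on density) continuum model of toluene at B3LYP-D3(BJ)/def2-SVP, in electronic energy, moves the barrier, counted from the separated molecules, by 0.9 kcal/mol, which counts as about the same. In a third, going from the gas phase to the SMD (solvation model based on density) continuum model of acetonitrile at B3LYP-D3(BJ)/def2-SVP, in electronic energy, moves the barrier, counted from the separated molecules, by 0.7 kcal/mol, which counts as about the same.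

Finally, consider where the step leads. It ends with a reaction energy of -28.8 kcal/mol in electronic energy between the separate, relaxed molecules of the two sides at ωB97M-V/def2-TZVP//B3LYP-D3(BJ)/def2-SVP in the gas phase. The blind forecast of -24.0 kcal/mol for the reaction energy in electronic energy between the separate, relaxed molecules of the two sides at ωB97M-V/def2-TZVP//B3LYP-D3(BJ)/def2-SVP in the gas phase lies 4.8 kcal/mol over the calculated value. The path itself spans a reaction energy of -19.6 kcal/mol in electronic energy between the minima at the two ends of the path at ωB97M-V/def2-TZVP//B3LYP-D3(BJ)/def2-SVP in the gas phase. It also carries a reaction energy of -11.1 kcal/mol in electronic energy between the minima at the two ends of the path at B3LYP-D3(BJ)/def2-SVP in the gas phase.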